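In `CC(=O)/[CH:7]=[N+:8](/C)[O-:6]` an acetyl group sits on C7, the carbon of the C7-N8 double bond. N8 carries a methyl group and a formal positive charge, and O6, bonded to N8, carries a formal negative charge. In `CN(C)[CH:4]=[CH2:9]` a dimethylamino group sits on C4, and the other alkene carbon, C9, is a bare methylene end. The step as drawn is `CC(=O)/[CH:7]=[N+:8](/C)[O-:6].CN(C)[CH:4]=[CH2:9]>>CC(=O)[C@@H:7]1[N:8](C)[O:6][CH2:9][C@@H:4]1N(C)C`.

As drawn, from left to right, this step is a 1,3-dipolar cycloaddition of a nitrone to an alkene.

Two bonds form, C7-C4 and O6-C9, and each joins an end of the chain through N8 to one alkene carbon. Reading around the product gives C7, N8, O6, C9 and C4, a five-membered ring. C7-N8 drops to a single bond, and C4-C9 drops to a single bond. The acetyl and dimethylamino groups end up on neighbouring ring carbons, C7 and C4, and N8 and O6 carry no formal charge in the product.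

The saddle point and the minima on both sides were optimised at B3LYP-D3(BJ)/def2-SVP in the gas phase. At the saddle point the reacting atoms form a ring of five atoms, and the shape is exo, with the acetyl carbonyl group s-trans to the C7-N8 double bond. Unless something else is named, barriers are counted from the separated molecules and given in electronic energy, in the gas phase, at B3LYP-D3(BJ)/def2-SVP. What does a single point at M06-2X/def2-TZVP on these structures do to the barrier, and what does one at PBE0-D3(BJ)/def2-TZVP do? How high does the barrier then stand at each level?

For the first of these single points, going from B3LYP-D3(BJ)/def2-SVP to M06-2X/def2-TZVP//B3LYP-D3(BJ)/def2-SVP, in electronic energy in the gas phase, raises the barrier, counted from the separated molecules, by 7.0 kcal/mol. For the second, going from B3LYP-D3(BJ)/def2-SVP to PBE0-D3(BJ)/def2-TZVP//B3LYP-D3(BJ)/def2-SVP, in electronic energy in the gas phase, raises the barrier, counted from the separated molecules, by 4.6 kcal/mol. As for the heights themselves, with the saddle point and the minima on both sides kept as optimised at B3LYP-D3(BJ)/def2-SVP, the barrier in electronic energy above the separated molecules in the gas phase comes to 14.6 kcal/mol at B3LYP-D3(BJ)/def2-SVP, 21.6 kcal/mol at M06-2X/def2-TZVP and 19.2 kcal/mol at PBE0-D3(BJ)/def2-TZVP.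

The two ends of the step remain to be compared. For the change from the two reactants to the ring, the calculation arrives at a -19.3 kcal/mol reaction energy between the separate, relaxed molecules of the two sides, in electronic energy at B3LYP-D3(BJ)/def2-SVP in the gas phase. The first single point assigns the same change a -23.3 kcal/mol reaction energy between the separate, relaxed molecules of the two sides, in electronic energy at M06-2X/def2-TZVP//B3LYP-D3(BJ)/def2-SVP in the gas phase. The second assigns it a -20.8 kcal/mol reaction energy between the separate, relaxed molecules of the two sides, in electronic energy at PBE0-D3(BJ)/def2-TZVP//B3LYP-D3(BJ)/def2-SVP in the gas phase.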